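You asked: if these two computed steps are laid end to end, what does each one change, and how high does the chain reach?

Begin with the first structure as drawn, `C=CO/C(C)=N/N`, or with labels on the atoms that matter, `C=[CH:9][O:1]/[C:8](C)=[N:2]/N`. Read it from the left. A vinyl group hangs on the oxygen O1 by its inner carbon, C9, and C9 also carries the hydrogen H9. On its further side O1 is bonded to C8. C8 bears a methyl group and is double-bonded to N2, and N2 bears an amino group. Notice that C9, O1, C8 and N2 stand in a row, with C9 and N2 as the two outer atoms of that row. What does the opening step do with this row? In step 1 N2-C9 forms and C9-O1 breaks.

The result is `C=CN(N)C(C)=O`, with labels `C=[CH:9][N:2](N)[C:8](C)=[O:1]`. Read off what is different. The vinyl carbon C9 is now bonded to N2, and O1 has one neighbour only, C8. In the drawings C8-O1 rises to a double bond and N2-C8 drops to a single bond. N2 now has three neighbours: C9, C8 and the amino nitrogen. No atom has left the molecule; reactant and product are isomers.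

Between these two pictures stands the saddle point, where the reacting atoms form a ring of four atoms: C9, O1, C8 and N2. How long are the two changing bonds there, and how much bond is in each? A word on the measures: the charges are IAO charges and the bond orders are of Wiberg's kind, in the IAO basis, at B3LYP-D3(BJ)/def2-SVP on the data set's geometries. The optimised saddle point has lengths of 1.77 Å for C9-O1 and 1.89 Å for N2-C9 at the saddle point of step 1. In bond orders it shows a C9-O1 bond order of 0.53 and an N2-C9 bond order of 0.48. The two ring bonds that only change their order come with an N2-C8 bond order of 1.53 and a C8-O1 bond order of 1.31.

How high is this saddle point?

A barrier counts from the side before its step, each molecule optimised on its own; all energies are electronic energies, without zero-point or thermal corrections, at B3LYP-D3/TZVP in the gas phase. From the RGD1 data set come the energies, at B3LYP-D3/TZVP; from us the bond orders and charges, at B3LYP-D3(BJ)/def2-SVP on its geometries; the set tied each saddle point to its reaction by a trained classifier and reports no path followed from any of them at a DFT level. The data set lists step 1 in the opposite direction: there the side told here as the reactant is listed as the product, and the barrier told here is counted from the data set's own energies of the saddle point and of that side.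

With that said, the calculation gives a barrier of 42.0 kcal/mol for step 1. Beside it stands a reaction energy of -20.3 kcal/mol for step 1.

Now the joint between the two entries.

Which of several like atoms carries a label into the next step is our convention, no finding; otherwise an atom keeps its label throughout.

The second step takes `C=[CH:9][N:2](N)[C:8](C)=[O:1]` as its reactant. Look at what surrounds N2 in it. N2 is bonded to C9 on one side and to the carbonyl carbon C8 on the other, and C9 carries H9. H9, C9, N2 and C8 make a row of four atoms, with H9 and C8 as its outer atoms. In step 2 C8-H9 forms and C9-H9 and N2-C8 break.

That gives two molecules, `CC=O` and `C=C=NN`; with labels they are `C[CH:8]=[O:1]` and `C=[C:9]=[N:2]N`. In acetaldehyde, C8 carries the former H9, its methyl group and the double-bonded O1. In the nitrogen-bearing product C9 has no hydrogen; it is double-bonded to the terminal methylene carbon on one side and to N2 on the other, and N2 keeps its amino group. In the drawings N2-C9 rises to a double bond.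

At the saddle point of this step the reacting atoms form a ring of four atoms: H9, C9, N2 and C8. Where does this hydrogen sit between its two carbons, and how long is the breaking bond beside it? The optimised structure has lengths of 1.31 Å for C8-H9 and 1.44 Å for C9-H9 and 1.91 Å for N2-C8 at the saddle point of step 2. In bond orders that picture holds a C8-H9 bond order of 0.48 and a C9-H9 bond order of 0.34. The bond between the nitrogen and the carbonyl carbon comes with an N2-C8 bond order of 0.42, and its neighbour in the ring with an N2-C9 bond order of 1.35.

And the height? The climb comes out as a barrier of 91.9 kcal/mol for step 2. Next to it stands a reaction energy of 40.7 kcal/mol for step 2. For the back reaction there is a reverse barrier of 51.1 kcal/mol for step 2.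

With the last side reached, the labels of the two outer structures can be compared.

From the first structure to the last, by the labels: N2-C9 and C8-H9 are there at the end and were not at the start; C9-O1, C9-H9 and N2-C8 were there at the start and are not at the end.

Now the energies of the chain as a whole.

We have joined these steps, which the data set holds as separate entries: one entry's product is the next entry's reactant, and its energies in the two entries agree within 0.05 kcal/mol. The numbers do not say that a molecule would take this road.

On the structure in the middle: from the product of step 1 the way back is lower than the way on: 62.3 kcal/mol back over step 1's saddle point, 91.9 kcal/mol on over step 2's. On the two steps set side by side: judged by electronic energy, step 2 is the slowest step of this chain: its barrier, 91.9 kcal/mol, is the largest, and it is also the largest rise to any later saddle point. On the second saddle point, counted up: the saddle point of step 2 lies 71.6 kcal/mol above the starting molecule: the product of step 1 lies 20.3 kcal/mol below the starting molecule, and step 2's barrier of 91.9 kcal/mol comes on top of that. On the last side: the end of this chain lies 20.4 kcal/mol above the starting molecule. And over the whole profile: no point of this chain lies higher than the saddle point of step 2, 71.6 kcal/mol above the starting molecule.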